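`FC(F)(F)[C:10]1=[C:1](Cc2ccccc2)[C:8](=[O:3])[C:9](=[O:5])[O:2]1`

The bonds O2-C9 and C9-C8 are the ones to watch in the reaction `FC(F)(F)[C:10]1=[C:1](Cc2ccccc2)[C:8](=[O:3])[C:9](=[O:5])[O:2]1>>[O+:5]#[C-:9].FC(F)(F)[C:10](=[O:2])[C:1](Cc1ccccc1)=[C:8]=[O:3]`. As drawn, from left to right, this step is a loss of carbon monoxide from a furan-2,3-dione to an alpha-oxoketene. The left side is one molecule, `[O:5]=[C:9]1[O:2][C:10](C(F)(F)F)=[C:1](Cc2ccccc2)[C:8]1=[O:3]`, built on a five-membered ring of four carbon atoms and one oxygen atom. In the labelled drawing, O2 is the ring oxygen, bonded to C10 and to C9. C9 carries the carbonyl oxygen O5 and is bonded to C8, which carries the carbonyl oxygen O3. C8 is bonded to C1, and C1 is joined to C10 by a carbon-carbon double bond. The trifluoromethyl group stands on C10. The benzyl group stands on C1, and its methylene carbon is the atom bonded to C1. The right side holds two molecules. One is carbon monoxide, `[C-:9]#[O+:5]`, drawn with a triple bond between C9 and O5, a formal positive charge on O5 and a formal negative charge on C9. The other is `[O:3]=[C:8]=[C:1](Cc1ccccc1)[C:10](=[O:2])C(F)(F)F`, an open chain in which O2 is the ketone oxygen on C10, and C1, C8 and O3 make up the ketene unit. O2-C9 breaks and C9-C8 breaks, and C9 leaves with O5. No two atoms that are unbonded on the left are bonded on the right. What is new on the product side lies in the bond orders as drawn: O2-C10 rises to a double bond, C8-C1 rises to a double bond, C9-O5 rises to a triple bond, and C1-C10 drops to a single bond. By reaction energy is meant the difference between the separate, relaxed molecules of the two sides; the energies are electronic, in the gas phase; the geometries come from B3LYP-D3(BJ)/def2-SVP and stay the same at both levels. The reaction energy of this step is 15.5 kcal/mol at B3LYP/def2-SVP, 18.8 kcal/mol at B3LYP-D3(BJ)/def2-SVP: the reaction energy shifts by +3.3 kcal/mol. Within the class, over 350 counted steps, the median shift is +3.0 kcal/mol and eight of ten fall between +2.6 kcal/mol and +3.2 kcal/mol; this step, one of those counted, lies over that span. On a further step of the class, its reaction energy at B3LYP/def2-SVP plus 3.0 kcal/mol stands for the one at B3LYP-D3(BJ)/def2-SVP, give or take 0.4 kcal/mol (how far that span reaches from its median); the margin is on the shift between the two levels alone, not on how accurate either level is. For this step the rule yields 15.5 kcal/mol plus 3.0 kcal/mol, that is 18.5 kcal/mol; the value computed at B3LYP-D3(BJ)/def2-SVP is 18.8 kcal/mol, 0.3 kcal/mol away, inside the margin; a step beyond the span's end nearer the median can still lie inside the margin, which is the span's longer side.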